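The bonds to make and break stand in the reaction `COC(=O)[C@H]1C[N:7]([Si:8](C)(C)C)[C:5]1=[O:1]>>COC(=O)[C@H]1C[N:7]=[C:5]1[O:1][Si:8](C)(C)C`: Si8-O1 forms, and Si8-N7 breaks. As drawn, from left to right, this step is a 1,3-shift of a silyl group from nitrogen to oxygen.

What is the molecule on the left? It is a four-membered lactam, a ring of one nitrogen and three carbons. Those carbons are a carbonyl carbon, a methylene carbon and a methine carbon. The methine carbon is a stereocentre and bears a methyl ester group.

Which atoms carry the reacting groups on that side? N7 is the ring nitrogen, bonded to the methylene carbon, to the carbonyl carbon C5 and to Si8. Si8 bears three methyl groups. O1 is the carbonyl oxygen, with C5 as its one neighbour. C5 also holds the methine carbon.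

What stands on the right? The product is a cyclic silyl imidate. Si8 is bonded to O1, and O1 links it to C5. N7 has two neighbours, C5 and the methylene carbon, and bears no substituent.

What becomes of the bonds between C5 and its two heteroatoms? As drawn, N7-C5 rises to a double bond, and C5-O1 drops to a single bond.

All energies are electronic energies in the gas phase; the geometries come from B3LYP-D3(BJ)/def2-SVP and stay the same at both levels; reaction energies are differences between the reactant and the product, each at its lowest located minimum.

The reaction energy of this step is 13.2 kcal/mol at B3LYP-D3(BJ)/def2-SVP, 11.8 kcal/mol at B3LYP-D3(BJ)/def2-TZVP: the reaction energy shifts by -1.4 kcal/mol.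

For this class (198 counted steps), the median shift is -1.7 kcal/mol, with eight of ten between -2.3 kcal/mol and -1.5 kcal/mol; among those counted, this step lies over that span.

With a further step of this class in hand, the reaction energy at B3LYP-D3(BJ)/def2-TZVP is estimated as the one at B3LYP-D3(BJ)/def2-SVP less 1.7 kcal/mol, give or take 0.6 kcal/mol (how far the span above reaches from its median); that margin is on the change of level alone.

For this step the rule yields 13.2 kcal/mol less 1.7 kcal/mol, that is 11.5 kcal/mol, against 11.8 kcal/mol at B3LYP-D3(BJ)/def2-TZVP, 0.3 kcal/mol away, inside the margin; a step beyond the span's end nearer the median can still lie inside the margin, which is the span's longer side.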